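What do the structures say before any energy is asked for? The reactant `O=[C:3](O)[NH:4][NH:2][NH:8][NH2:7]` is a chain. The carboxyl carbon C3 carries a carbonyl oxygen and a hydroxyl group, and it is bonded to N4. From N4 the chain runs through N2 and N8 to the terminal amino nitrogen N7. The products are `O=[C:3](O)[NH2:7]` and `[H]/[N:8]=[NH+:2]/[NH-:4]`. In the carbamic acid product C3 keeps both of its oxygen atoms but is now bonded to N7. Three things are therefore required: C3-N7 forms, N4-C3 breaks, and N8-N7 breaks. What remains is a fragment of three nitrogen atoms, N4, N2 and N8, drawn with a negative formal charge on N4 and a positive one on N2. The whole change reads `O=[C:3](O)[NH:4][NH:2][NH:8][NH2:7]>>O=[C:3](O)[NH2:7].[H]/[N:8]=[NH+:2]/[NH-:4]`.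

How can a chain end reach C3? At the saddle point the reacting atoms C3, N4, N2, N8 and N7 form a ring of five atoms.

How high is the climb to that saddle point, and how much does the answer depend on the level that is asked? Before any number can be read, its convention has to be known: barriers are counted from the minimum at the reactant end of the path; unless something else is named they are given in electronic energy, in the gas phase, at B3LYP-D3(BJ)/def2-SVP. The saddle point and the minima on both sides were optimised at that level, and each other level is a single point on those structures.

What does the geometry's own level give? The calculation gives a 49.5 kcal/mol barrier in electronic energy above the minimum at the reactant end of the path at B3LYP-D3(BJ)/def2-SVP in the gas phase. What stands there once the dispersion term is left out? The calculation gives a 50.8 kcal/mol barrier in electronic energy above the minimum at the reactant end of the path at B3LYP/def2-SVP//B3LYP-D3(BJ)/def2-SVP in the gas phase. And with another functional and another basis set? Here the calculation gives a 50.3 kcal/mol barrier in electronic energy above the minimum at the reactant end of the path at ωB97M-V/def2-TZVP//B3LYP-D3(BJ)/def2-SVP in the gas phase.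

Where does the step end in energy? At the geometry's own level the calculation gives a reaction energy of -10.2 kcal/mol in electronic energy between the minima at the two ends of the path at B3LYP-D3(BJ)/def2-SVP in the gas phase. The next level gives a reaction energy of -10.7 kcal/mol in electronic energy between the minima at the two ends of the path at B3LYP/def2-SVP//B3LYP-D3(BJ)/def2-SVP in the gas phase. The third gives a reaction energy of -7.0 kcal/mol in electronic energy between the minima at the two ends of the path at ωB97M-V/def2-TZVP//B3LYP-D3(BJ)/def2-SVP in the gas phase.

Now the shifts in the barrier, in the same order. According to the calculation, at B3LYP-D3(BJ)/def2-SVP, in electronic energy, the D3(BJ) dispersion term lowers the barrier, counted from the minimum at the reactant end of the path, by 1.4 kcal/mol. For the third level, set against B3LYP-D3(BJ)/def2-SVP, ωB97M-V/def2-TZVP//B3LYP-D3(BJ)/def2-SVP moves the barrier, counted from the minimum at the reactant end of the path, by 0.8 kcal/mol, which counts as about the same, both in electronic energy in the gas phase.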